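In `C[N:7](O)[C:1](N)=O`, the carbonyl carbon C1 carries an oxo group and an amino group and is joined to N7, which in turn bears a methyl group and a hydroxy group. In `C[CH:4](C)[CH3:6]`, the branching carbon C4 carries two unlabelled methyl groups, the hydrogen H4 and the methyl carbon C6, and one of the hydrogens on C6 is named H6. The reaction as drawn is `C[N:7](O)[C:1](N)=O.C[CH:4](C)[CH3:6]>>C[C:4](C)=[CH2:6].C[NH:7]O.N[CH:1]=O`.

Reading across the arrow, H6 moves from C6 to C1 and H4 moves from C4 to N7. Two bonds form, H6-C1 and H4-N7. Three break, C6-H6, C4-H4 and N7-C1, and C4-C6 rises to a double bond. C4 and C6 are neighbours, so both hydrogens leave from adjacent carbons, and C1 and N7 are neighbours, so both hydrogens arrive at the two ends of the bond that breaks. The four carbons of `C[CH:4](C)[CH3:6]` end up in `[CH2:6]=[C:4](C)C`, N7 with its methyl and hydroxy groups ends up in `C[NH:7]O`, and C1 with its oxo and amino groups ends up in `N[CH:1]=O`. In the calculated transition state the reacting atoms form a ring of six atoms: C1, H6, C6, C4, H4 and N7.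

Several matters remain open. Where along the path does the transition state lie, and how high is it? Do the bonds change together or one after the other? And how does the cleavage between N7 and C1 stand in relation to the two hydrogen transfers?

Barriers are counted from the complex of the two partners; unless something else is named they are given in electronic energy, in the gas phase, at B3LYP-D3(BJ)/def2-SVP. The bond orders are of Wiberg's kind, in the IAO basis.

Three places in the ring deserve attention along the whole path: H6 between C6 and C1, H4 between C4 and N7, and the link N7-C1. At 26% of the stretch of the path in which the bonds change the electronic energy at B3LYP-D3(BJ)/def2-SVP in the gas phase is 69.2 kcal/mol above the complex of the two partners, with H6-C1 at 1.55 Å (bond order 0.20), H4-N7 at 1.48 Å (0.23), C6-H6 at 1.18 Å (0.74), C4-H4 at 1.22 Å (0.67), N7-C1 at 1.53 Å (0.93).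

The saddle point itself comes next. The transition state comes at 34% of the stretch of the path in which the bonds change, and judged by how far the bond changes have come, the transition state is central. For the height of this saddle point the calculation gives a barrier of 83.6 kcal/mol in electronic energy above the complex of the two partners at B3LYP-D3(BJ)/def2-SVP in the gas phase, and alongside it a barrier of 92.5 kcal/mol in electronic energy above the complex of the two partners at ωB97M-V/def2-TZVP//B3LYP-D3(BJ)/def2-SVP in the gas phase.

The sequence of the changes can now be taken up, beginning with the hydrogens. On the side of the new bonds and on the side of the carbon-hydrogen bonds, the calculation pairs them: along the path H4-N7 and H6-C1 change together, and along the path C4-H4 and C6-H6 change together. The cleavage of N7-C1 is the other thing to place. In the calculation, along the path N7-C1 lags behind H6-C1, and along the path C4-H4 changes before N7-C1. For this bond, N7-C1 is half changed at 52% of the stretch of the path in which the bonds change.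

Beyond the saddle point, the same three places in the ring come back into view, the link N7-C1 above all. At 76% of the stretch of the path in which the bonds change the electronic energy at B3LYP-D3(BJ)/def2-SVP in the gas phase is 52.1 kcal/mol above the complex of the two partners, with H6-C1 at 1.10 Å (bond order 0.85), H4-N7 at 1.02 Å (0.87), C6-H6 at 1.85 Å (0.05), C4-H4 at 1.96 Å (0.03), N7-C1 at 1.94 Å (0.35). At 76% of that stretch the path is not yet at its end: the energy there lies 28.7 kcal/mol above the minimum at the product end of the path. The calculation finds a reaction energy of 23.4 kcal/mol in electronic energy between the minima at the two ends of the path at B3LYP-D3(BJ)/def2-SVP in the gas phase.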